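`FC(F)(F)[C:5]#[N+:7][O-:3].C/[N:4]=[CH:9]/CC(F)(F)F>>C[N:4]1[C:5](C(F)(F)F)=[N:7][O:3][C@H:9]1CC(F)(F)F`

`FC(F)(F)[C:5]#[N+:7][O-:3].C/[N:4]=[CH:9]/CC(F)F>>C[N:4]1[C:5](C(F)(F)F)=[N:7][O:3][C@@H:9]1CC(F)F`

One class holds both reactions shown: taken from left to right as drawn, either one is a 1,3-dipolar cycloaddition of a nitrile oxide to an imine.

Same in both: the left-hand side holds the nitrile oxide `[O-:3][N+:7]#[C:5]C(F)(F)F`, with a trifluoromethyl group on C5 and the atoms C5, N7 and O3 in a row, N7 carrying the formal plus charge and O3 the formal minus. Its partner on that side is an imine with a methyl group on N4 and a side chain on C9: `C/[N:4]=[CH:9]/CC(F)(F)F` in the trifluoromethyl member, `C/[N:4]=[CH:9]/CC(F)F` in the difluoromethyl member. The right-hand side of each is one neutral molecule, `C[N:4]1[C:5](C(F)(F)F)=[N:7][O:3][C@H:9]1CC(F)(F)F` for the trifluoromethyl member and `C[N:4]1[C:5](C(F)(F)F)=[N:7][O:3][C@@H:9]1CC(F)F` for the difluoromethyl member, with a ring of five atoms: N4, C5, N7, O3, C9.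

Bonds, told once for both reactions: two are new on the right, C5-N4 and O3-C9. No pair of atoms bonded on the left is separated on the right. C5-N7 is drawn triple on the left and double on the right. N4-C9 drops to a single bond.

Note to self, keep the two trifluoromethyl groups apart: the one on C5 is present in both members and is unchanged. The changed group is the end of the side chain on C9, with three fluorines in the trifluoromethyl member and two fluorines plus one hydrogen in the difluoromethyl member. On each side it sits on the methylene carbon attached to C9, so it is further off: one carbon removed from C9, on neither a ring atom nor an atom whose bonds change.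

Only the level changes; the reaction energies stay electronic and in the gas phase; both reaction energies are defined alike: the difference between the separate, relaxed molecules of the two sides, with the left-hand side subtracted; the structures of reactants and products were optimised once, at B3LYP-D3(BJ)/def2-SVP, and both levels use them; two reaction energies within 1.0 kcal/mol of each other are too close to call; otherwise the more negative one is named as the lower.

At B3LYP-D3(BJ)/def2-SVP the trifluoromethyl member shows a reaction energy of -45.1 kcal/mol, the difluoromethyl member one of -45.8 kcal/mol: a difference of 0.7 kcal/mol, too close to call.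

At B3LYP-D3(BJ)/def2-TZVP, -38.4 kcal/mol is computed as the reaction energy of the trifluoromethyl member, -39.6 kcal/mol as that of the difluoromethyl member: a difference of 1.2 kcal/mol, and the difluoromethyl member lies lower.

Subtracting the trifluoromethyl member's reaction energy from the difluoromethyl member's gives the energy of a formal exchange: the difluoromethyl member's reaction forwards, the trifluoromethyl member's backwards.

The shifts from B3LYP-D3(BJ)/def2-SVP to B3LYP-D3(BJ)/def2-TZVP are +6.7 kcal/mol (the trifluoromethyl member) and +6.2 kcal/mol (the difluoromethyl member): the difference goes from -0.7 kcal/mol to -1.2 kcal/mol, a change of 0.5 kcal/mol.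

From 67 reactions of this class 81 pairs were formed and counted: a pair's difference changes by a median of 0.6 kcal/mol, against 5.4 kcal/mol for a reaction energy alone, both as sizes; in eight pairs out of ten the change is 1.3 kcal/mol or less; a lower member can be named at B3LYP-D3(BJ)/def2-SVP in 67 pairs: at B3LYP-D3(BJ)/def2-TZVP the same member is lower in 59, the other in none, and the call is too close in 8; this pair was itself counted for the class.

Looking ahead to the next pair of this class, the difference at B3LYP-D3(BJ)/def2-TZVP can be put equal to the one at B3LYP-D3(BJ)/def2-SVP, a rule that is off by 1.3 kcal/mol or less eight times out of ten; in 59 of the 67 ranked pairs the lower member stays the same; one reaction energy alone shifts by 5.4 kcal/mol in the median, at least double the 0.6 kcal/mol of a difference; agreement between the two settings is counted; the accuracy of either level is a separate matter.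

This pair: a change of 0.5 kcal/mol in the difference, within the 1.3 kcal/mol that covers eight pairs in ten; no ranking can be given at B3LYP-D3(BJ)/def2-SVP; at B3LYP-D3(BJ)/def2-TZVP the difluoromethyl member is the lower.

How often such an estimate holds was counted on some computed cases of the class; for further cases it may hold less often.

The reaction energies are better taken from ωB97M-V/def2-TZVP, which on the same geometries gives -49.5 kcal/mol for the trifluoromethyl member and -50.6 kcal/mol for the difluoromethyl member.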